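On our board stands an open chain: a methyl group on a cis double bond, then a carbon that carries two amino groups and the carboxylic acid group. In the product the acid group sits on the carbon next to the methyl group. `C/[CH:7]=[CH:6]\[C:5](N)(N)[C:2](=O)O>>C[C@@H:7]([C:2](=O)O)[CH:6]=[C:5](N)N` One bond forms, C2-C7, and one bond breaks, C5-C2.

Bond by bond, the Wiberg order (IAO basis, at B3LYP-D3(BJ)/def2-SVP) at the reactant end of the path, then at the transition state, then at the product end: C2-C7 0.01, 0.20, 0.95; C5-C2 0.90, 0.24, 0.01; C5-C6 0.98, 1.01, 1.63; C6-C7 1.92, 1.29, 0.99.

We look at the two bonds that hold the carboxyl carbon C2, the old one to the diamino carbon C5 and the new one to the methyl-bearing carbon C7: at the transition state C5-C2, which breaks, has gone through 75% of its change in bond order, the most among the bonds that form or break, and C2-C7, which forms, through 21%, the least. With C6 between C5 and C7, the reacting atoms form a ring of four atoms at the transition state. The transition state has a single imaginary frequency of 493i cm-1; of the stretching of the two forming and breaking bonds in that mode C2-C7 makes up the largest share, 66%.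

Atom by atom, the IAO charge, at B3LYP-D3(BJ)/def2-SVP, in e at the reactant end of the path, the transition state, the product end: C2 0.50, 0.40, 0.53; C5 0.19, 0.27, 0.24; C6 -0.17, -0.13, -0.32; C7 -0.10, -0.31, -0.14.

C7 is the alkene carbon beside the methyl group, and C2 is the carbon of the acid group, bonded to two oxygen atoms; in the calculation, of the three places it is at the transition state that C7 is most negative: by 0.21 e against the reactant end of the path, by 0.17 e against the product end; of the three places it is at the transition state that C2 is most negative: by 0.10 e against the reactant end of the path, by 0.13 e against the product end.

The Wiberg orders of an atom's own changing bonds, summed at the reactant end of the path, then at the transition state, then at the product end: C7 (C2-C7 and C6-C7): 1.93, 1.49, 1.94, with its lowest value at the transition state; C2 (C2-C7 and C5-C2): 0.91, 0.44, 0.96, with its lowest value at the transition state.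

Where a labelled atom with two or more changing bonds is more negative at the transition state than at either end of the path, the sum of these bonds' orders is lowest at the transition state, by 0.10 or more against both ends, in 95 of every 100 such atoms in the steps computed for this set as this one was, neither lowest nor highest by that much in 5, and highest in 0; C7 belongs to the 95 with the lowest sum at the transition state; C2 belongs to the 95 with the lowest sum at the transition state.

For the passage of the acid group from C5 across to C7 we write down what the calculation gives, a barrier in electronic energy above the minimum at the reactant end of the path at ωB97M-V/def2-TZVP//B3LYP-D3(BJ)/def2-SVP in the gas phase that comes to 64.7 kcal/mol.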